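In `N#CC[N:7]=[N+:3]=[N-:2].[CH:8]#[CH:5]>>N#CC[n:7]1[n:3][n:2][cH:5][cH:8]1`, which bonds have to be made and broken, and what barrier does this step have?

As drawn, from left to right, this step is a 1,3-dipolar cycloaddition of an azide to an alkyne.

Take the bonds one at a time, with the atom labels as your guide. Two new bonds have to be made: N7-C8 and N2-C5. Each of them joins an atom of one molecule to an atom of the other. No bond has to break outright. C8-C5, the triple bond of the alkyne, drops to a double bond. N3-N2 stays between the same two atoms, and the azide draws it as a double bond.

Now look at the two molecules. `N#CC[N:7]=[N+:3]=[N-:2]` is an azide, with a chain of three nitrogens, N7, N3 and N2, joined by double bonds as drawn. N7, at one end of the chain, bears a methylene group, and that methylene carries a cyano group. N3, in the middle, has a formal positive charge. N2, at the other end, has a formal negative charge and bears nothing beyond N3. `[CH:8]#[CH:5]` is acetylene: C8 and C5 are joined by the triple bond, and each bears one hydrogen. The two carbons carry the same substituent, and the labels alone tell them apart.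

What is new in `N#CC[n:7]1[cH:8][cH:5][n:2][n:3]1` is a five-membered ring of three nitrogens and two carbons, closed through N7-C8 and N2-C5. The hydrogens stay on C8 and C5, the cyanomethyl group stays on N7, and the drawing has no formal charges left.

On geometries from B3LYP-D3(BJ)/def2-SVP throughout: electronic energies in the gas phase, with barriers from the separated molecules.

From B3LYP/def2-SVP to B3LYP-D3(BJ)/def2-SVP this step's barrier goes from 16.8 kcal/mol to 12.8 kcal/mol: by -4.0 kcal/mol.

For that change the class's median is -6.6 kcal/mol over 131 steps computed alike; eight of ten lie between -8.0 kcal/mol and -5.2 kcal/mol; this step lies over the upper end of that span.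

What to allow for on a next step of this class computed alike: 1.4 kcal/mol around the barrier at B3LYP/def2-SVP with the class's median added, as in eight of ten or more of these steps.

On this step itself 16.8 kcal/mol with the median added gives 10.2 kcal/mol, 2.6 kcal/mol from the 12.8 kcal/mol at B3LYP-D3(BJ)/def2-SVP: outside that allowance; without the median added the miss is 4.0 kcal/mol; this step is one of the 131 steps counted.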